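As drawn, the ketene `CC[C:7](C)=[C:8]=O` carries an ethyl and a methyl group on C7, while C8 bears only the cumulated carbonyl oxygen. Its partner `[CH:9]1=[CH:2]CC1` is a four-membered ring whose double bond joins C2 and C9, each flanked by a ring methylene. In the product `CC[C@:7]1(C)[C:8](=O)[C@@H:2]2CC[C@@H:9]21` the new bonds C7-C9 and C8-C2 form, so a second four-membered ring is fused onto the existing one; C7-C8 drops to a single bond, and so does C2-C9.

From the structures alone, the forecaster reasoned that the alkyl groups on C7 would hamper bond formation at that carbon and push the barrier up against that of an unsubstituted ketene. It reasoned that the cyclic alkene should be unusually reactive, which would pull the barrier down again. The forecaster concluded that the barrier should be of middling height. For the reaction energy, the forecaster argued that two new sigma bonds in exchange for two pi bonds should release much energy. It thought that the change of the ring carbons to tetrahedral centres would add to this release, but that building two edge-sharing small rings would consume part of it.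

A convention is needed before any energy can be quoted: energies are given in electronic energy at ωB97M-V/def2-TZVP//B3LYP-D3(BJ)/def2-SVP in the gas phase, unless something else is named, and a barrier is counted from the separated molecules. With this convention the saddle point corresponds to a 19.8 kcal/mol barrier in electronic energy above the separated molecules at ωB97M-V/def2-TZVP//B3LYP-D3(BJ)/def2-SVP in the gas phase. On the height of that saddle point, the blind forecast of 24.0 kcal/mol for the barrier in electronic energy above the separated molecules at ωB97M-V/def2-TZVP//B3LYP-D3(BJ)/def2-SVP in the gas phase lies 4.2 kcal/mol over the calculated value. The overall balance of the step is a reaction energy of -34.0 kcal/mol in electronic energy between the separate, relaxed molecules of the two sides at ωB97M-V/def2-TZVP//B3LYP-D3(BJ)/def2-SVP in the gas phase. The blind forecast of -32.0 kcal/mol for the reaction energy in electronic energy between the separate, relaxed molecules of the two sides at ωB97M-V/def2-TZVP//B3LYP-D3(BJ)/def2-SVP in the gas phase lies 2.0 kcal/mol over the calculated value and counts as a hit.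

The same saddle point can be referred to another starting point. The two partners form a complex ahead of the saddle point, and from there the calculation finds a 22.6 kcal/mol barrier in electronic energy above the complex of the two partners at ωB97M-V/def2-TZVP//B3LYP-D3(BJ)/def2-SVP in the gas phase. At the geometry's own level, counted from the complex of the two partners the barrier in electronic energy at B3LYP-D3(BJ)/def2-SVP in the gas phase is 4.3 kcal/mol higher than counted from the separated molecules. One caution: in a basis of this size each partner borrows the other's basis functions once the two are close, which lowers the complex and the transition state by a few kcal/mol against the separated molecules (basis-set superposition).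

The level of theory is the next variable, with the geometries unchanged: the barrier in electronic energy above the separated molecules in the gas phase, always with the saddle point and the minima on both sides as optimised at B3LYP-D3(BJ)/def2-SVP, comes to 14.9 kcal/mol at B3LYP-D3(BJ)/def2-SVP, 18.7 kcal/mol at ωB97X-D/6-311+G(d,p), 17.4 kcal/mol at ωB97X-D/def2-SVP and 19.8 kcal/mol at ωB97M-V/def2-TZVP. Expressed as shifts, going from B3LYP-D3(BJ)/def2-SVP to ωB97X-D/def2-SVP//B3LYP-D3(BJ)/def2-SVP, in electronic energy in the gas phase, raises the barrier, counted from the separated molecules, by 2.4 kcal/mol, and going from B3LYP-D3(BJ)/def2-SVP to ωB97X-D/6-311+G(d,p)//B3LYP-D3(BJ)/def2-SVP, in electronic energy in the gas phase, raises the barrier, counted from the separated molecules, by 3.8 kcal/mol.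

The medium comes last, treated through continuum models. For acetonitrile, going from the gas phase to a conductor-like polarizable continuum model of acetonitrile at B3LYP-D3(BJ)/def2-SVP, in electronic energy, lowers the barrier, counted from the separated molecules, by 3.2 kcal/mol, whereas going from the gas phase to the SMD (solvation model based on density) continuum model of acetonitrile at B3LYP-D3(BJ)/def2-SVP, in electronic energy, lowers the barrier, counted from the separated molecules, by 2.3 kcal/mol. For toluene, going from the gas phase to a conductor-like polarizable continuum model of toluene at B3LYP-D3(BJ)/def2-SVP, in electronic energy, lowers the barrier, counted from the separated molecules, by 1.6 kcal/mol. With the other model of the same solvent, going from the gas phase to the SMD (solvation model based on density) continuum model of toluene at B3LYP-D3(BJ)/def2-SVP, in electronic energy, moves the barrier, counted from the separated molecules, by 0.3 kcal/mol, which counts as about the same.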